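`CCOC(=O)[C:1]1=[CH:6][C@@H:7]([SiH3:5])[CH:3]=[CH:9]1`

Two groups sit on the five-membered carbon ring of this case. An ethyl ester group stands on C1, and a silyl group stands on C7, the one saturated ring carbon, which also carries one hydrogen. The other four ring carbons form a diene: C1 is doubly bonded to C6, C9 is doubly bonded to C3, and a single bond joins C1 to C9. C7 is bonded to C6 and to C3, so the carbon that bears silicon stands next to both ends of that diene, and the ester group stands on one of its inner carbons. The reaction as drawn is `CCOC(=O)[C:1]1=[CH:6][C@@H:7]([SiH3:5])[CH:3]=[CH:9]1>>CCOC(=O)[C:1]1=[CH:9][C@H:3]([SiH3:5])[CH:7]=[CH:6]1`. On the product side the saturated ring carbon is C3, which now bears the silyl group and one hydrogen, while C7 carries hydrogen alone. The silicon atom therefore passes to a neighbouring ring carbon: Si5-C7 breaks and Si5-C3 forms in the same step. Around the ring the double bonds change places as well: C1-C6 drops to a single bond and C3-C9 drops to a single bond, C7-C6 rises to a double bond and C9-C1 rises to a double bond. The ester group stays on C1, and C1 stays doubly bonded, now to C9 in place of C6. Read without the labels, the two sides differ solely in the stereo mark at the one stereocentre, so reactant and product are mirror images of each other. How high is the barrier for this passage of Si5 from C7 to C3?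

Each number in a solvent rests on single points at the gas-phase geometries, in electronic energy at B3LYP-D3(BJ)/def2-SVP, and is set against the gas phase; the barrier is counted from the minimum at the reactant end of the path; up to 0.5 kcal/mol counts as about the same. For this shift of the silyl group, the calculation finds a barrier of 13.6 kcal/mol in the gas phase. In acetonitrile the conductor-like model lowers the barrier by 0.4 kcal/mol and SMD lowers it by 0.3 kcal/mol: both count as about the same as in the gas phase. In toluene the conductor-like model lowers the barrier by 0.2 kcal/mol and SMD leaves it unchanged to the tenth of a kcal/mol: both count as about the same as in the gas phase. Between the two solvents in the conductor-like model the barrier differs by 0.2 kcal/mol, which counts as about the same. The charges are IAO charges. The labelled atoms are the five ring carbons C1, C3, C6, C7 and C9 and the silicon atom Si5, and at them Si5-C3 forms, Si5-C7 breaks, C7-C6 rises to a double bond, C9-C1 rises to a double bond, C3-C9 drops to a single bond and C1-C6 drops to a single bond. At the transition state the labelled atoms bear about as much charge, signs aside, as at the reactant end of the path. In every 100 steps computed alike whose labelled atoms bear about as much charge, signs aside, at the transition state, acetonitrile in the conductor-like model lowers the barrier in 48, raises it in 17 and leaves it about the same in 35: this step belongs to the 35 with about the same barrier; in SMD acetonitrile leaves this step's barrier about the same.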